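`C[S:4]C.CC(=O)[CH2:9][Br:3]`

Right, what is on the page? S4 is a sulfur with two methyl groups on it. C9 is a methylene carbon. It carries the bromine Br3 on one side and a carbonyl carbon on the other. That carbonyl carbon bears a methyl group of its own. The step as drawn is `C[S:4]C.CC(=O)[CH2:9][Br:3]>>CC(=O)[CH2:9][S+:4](C)C.[Br-:3]`. I read the two sides. On the left both molecules are neutral. On the right S4 has three carbons on it and a positive charge, and Br3 stands alone as an anion. The two methyl groups stay on S4, and the carbonyl group stays beside C9. So S4-C9 forms and C9-Br3 breaks. That is one bond forming and one bond breaking, nothing else. I commit to that reading and move on.

The step drawn here, read from left to right, is a bimolecular alkylation of a sulfide by an alkyl halide to a sulfonium salt.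

What should happen, going by the structures alone? The forecaster reasoned that the sulfur lone pair would attack C9 from the side opposite Br3. It reasoned that the carbonyl next to C9 would activate that carbon. The forecaster argued that soft sulfur and soft bromide would be a well matched pair. It expected a polar medium to keep the barrier within reach as well. Both bonds should be partly changed at a transition state near the middle of the path. The forecaster expected the two bond changes to run together, with neither leading the other. One stage through one transition state would follow, with no intermediate in between.

Now I follow the path. Unless something else is named, an energy here is an electronic energy at B3LYP-D3(BJ)/ma-def2-SVP (with p functions on hydrogen) in a conductor-like polarizable continuum model of acetonitrile, and a barrier is counted from the complex of the two partners; the geometries were optimised in that medium too. For the bonds, by bond order is meant the Wiberg bond order in the IAO basis. I start with S4-C9 and C9-Br3. In the calculation, at 27% of the stretch of the path in which the bonds change the electronic energy at B3LYP-D3(BJ)/ma-def2-SVP (with p functions on hydrogen) in a conductor-like polarizable continuum model of acetonitrile is 9.1 kcal/mol above the complex of the two partners, with S4-C9 at 2.65 Å (bond order 0.19), C9-Br3 at 2.30 Å (0.67).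

Now the shape of the path. The blind forecast that the path would run in one stage holds: the path has a single stage.

Where does the transition state lie? The transition state comes at 47% of the stretch of the path in which the bonds change. The blind forecast that the transition state would be central holds: judged by how far the bond changes have come at the transition state, 48% on average (under 40% early, over 60% late), the transition state is central; the per cent of the stretch says where it lies on the way, which is another measure.

Do the two bonds change together or one after the other? The blind forecast that the two bonds would change together along the path is left without a verdict here.

I read S4-C9 and C9-Br3 once more. At 49% of the stretch of the path in which the bonds change the electronic energy at B3LYP-D3(BJ)/ma-def2-SVP (with p functions on hydrogen) in a conductor-like polarizable continuum model of acetonitrile is 11.7 kcal/mol above the complex of the two partners, with S4-C9 at 2.42 Å (bond order 0.41), C9-Br3 at 2.52 Å (0.41). At 49% of that stretch the path is not yet at its end: the energy there lies 20.6 kcal/mol above the minimum at the product end of the path. The calculation gives a reaction energy in electronic energy between the minima at the two ends of the path at B3LYP-D3(BJ)/ma-def2-SVP (with p functions on hydrogen) in a conductor-like polarizable continuum model of acetonitrile that comes to -8.9 kcal/mol.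

How high is the barrier? The climb comes out as a barrier in electronic energy above the complex of the two partners at ωB97M-V/def2-TZVP//B3LYP-D3(BJ)/ma-def2-SVP (with p functions on hydrogen) in a conductor-like polarizable continuum model of acetonitrile that comes to 18.3 kcal/mol. Right beside it stands a barrier in electronic energy above the complex of the two partners at B3LYP-D3(BJ)/ma-def2-SVP (with p functions on hydrogen) in a conductor-like polarizable continuum model of acetonitrile that comes to 11.8 kcal/mol. The blind forecast of 14.0 kcal/mol for the barrier in electronic energy above the complex of the two partners at B3LYP-D3(BJ)/ma-def2-SVP (with p functions on hydrogen) in a conductor-like polarizable continuum model of acetonitrile was 2.2 kcal/mol too high.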